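When `[CH:4]#[N+:2][S-:8]` and `CCO[CH:3]=[C:9](C)C` join into a five-membered ring, two orientations are open to them: what does each look like at its transition state, and what barrier does each have?

Both paths start from the same two molecules and differ only in which end meets which. In `[CH:4]#[N+:2][S-:8]` the chain runs from C4, which carries one hydrogen, through N2 to S8; N2 bears a formal positive charge and S8 a formal negative one. C4 and S8 are the two ends of this chain, and each takes up one new bond. In `CCO[CH:3]=[C:9](C)C` a double bond joins C3, which carries the ethoxy group and one hydrogen, to C9, which carries two methyl groups. These two carbons are the atoms that receive the ends of the chain.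

The methyl-bearing carbon at carbon path pairs them one way, with C4-C9 and S8-C3 as the new bonds: `[CH:4]#[N+:2][S-:8].CCO[CH:3]=[C:9](C)C>>CCO[C@@H:3]1[S:8][N:2]=[CH:4][C:9]1(C)C`. The methyl-bearing carbon at sulfur path pairs them the other way, with C4-C3 and S8-C9 as the new bonds: `[CH:4]#[N+:2][S-:8].CCO[CH:3]=[C:9](C)C>>CCO[C@H:3]1[CH:4]=[N:2][S:8][C:9]1(C)C`. In both, two bonds form and C3-C9 drops to a single bond, while C4-N2 is drawn triple at the start and double at the end. The products are `CCO[C@@H]1SN=CC1(C)C` and `CCO[C@H]1C=NSC1(C)C`, each with a ring of sulfur, nitrogen and three carbons. In the one, sulfur is bonded to the ethoxy-bearing carbon; in the other, sulfur is bonded to the carbon with the two methyl groups.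

Three questions stand open. How far apart are the reacting atoms at each transition state, and how far have the forming bonds come there? What barrier does each path have? What sets the two transition states apart?

Bond orders are Wiberg bond orders in the IAO basis, at B3LYP-D3(BJ)/def2-SVP. Follow sulfur toward the ethoxy-bearing carbon: the optimised structure has C4-C9 at 2.15 Å and S8-C3 at 3.15 Å at the transition state of the methyl-bearing carbon at carbon path, and the two forming bonds have made 25% of their change in bond order on average. Now follow sulfur toward the carbon with the two methyl groups: the optimised structure has C4-C3 at 2.18 Å and S8-C9 at 2.88 Å at the transition state of the methyl-bearing carbon at sulfur path, and the two forming bonds have made 28% of their change in bond order on average. As for the position along each path, the transition state is early in both paths.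

Energies come next. Barriers are counted from the separated molecules; unless something else is named they are given in electronic energy, in the gas phase, at ωB97M-V/def2-TZVP//B3LYP-D3(BJ)/def2-SVP. For the two barriers, going from the methyl-bearing carbon at carbon path to the methyl-bearing carbon at sulfur path raises the barrier in electronic energy above the separated molecules at ωB97M-V/def2-TZVP//B3LYP-D3(BJ)/def2-SVP in the gas phase by 7.3 kcal/mol, from 8.0 kcal/mol to 15.3 kcal/mol. On these barriers, the methyl-bearing carbon at carbon path is favoured over the methyl-bearing carbon at sulfur path, of the paths computed.

Now back to the two transition states. How far have the forming bonds come, path beside path? The mean share of their change in bond order that the two forming bonds have made at the transition state of the methyl-bearing carbon at carbon path, 25%, and that at the transition state of the methyl-bearing carbon at sulfur path, 28%, are about the same. And the synchronicity of the two forming bonds? The synchronicity at the transition state of the methyl-bearing carbon at sulfur path, 0.84, is larger than that at the transition state of the methyl-bearing carbon at carbon path, 0.70. The two ring products can be set side by side as well: the reaction energy in electronic energy between the separate, relaxed molecules of the two sides at ωB97M-V/def2-TZVP//B3LYP-D3(BJ)/def2-SVP in the gas phase on the methyl-bearing carbon at sulfur path, -49.3 kcal/mol, is higher than that on the methyl-bearing carbon at carbon path, -52.9 kcal/mol. For the method behind the geometries, the barrier in electronic energy above the separated molecules at B3LYP-D3(BJ)/def2-SVP in the gas phase on the methyl-bearing carbon at sulfur path, 9.9 kcal/mol, is higher than that on the methyl-bearing carbon at carbon path, 2.2 kcal/mol.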